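`Fc1ccc([C:7]#[N+:5][CH2-:1])cc1.CC(=O)[C:2]#[CH:8]`

Two bonds have to be made: C7-C2 forms and C1-C8 forms. No bond is cut outright. The partners are `Fc1ccc([C:7]#[N+:5][CH2-:1])cc1`, in which the methylene end C1 carries the negative formal charge and N5 the positive one, and the alkyne `CC(=O)[C:2]#[CH:8]`, whose acetyl group stands on C2 while C8 bears a hydrogen. C7 is joined to N5 and N5 to C1, and C2 is joined to C8, so the two new bonds close a ring of five atoms in `CC(=O)[C:2]1=[CH:8][CH2:1][N:5]=[C:7]1c1ccc(F)cc1`. In the drawn product, C2-C8 drops to a double bond, and so does C7-N5.

How high is the saddle point of this step, and is there just one number that answers? The reply needs a convention. For the energies, what follows is electronic energy at ωB97M-V/def2-TZVP on geometries from B3LYP-D3(BJ)/def2-SVP in the gas phase wherever nothing else is named, with each barrier counted from the separated molecules.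

What does the bare electronic energy say? The calculation finds a barrier in electronic energy above the separated molecules at ωB97M-V/def2-TZVP//B3LYP-D3(BJ)/def2-SVP in the gas phase that comes to 0.9 kcal/mol.

What comes with the vibrations at rest? Here going from electronic energy to electronic energy with zero-point energy at B3LYP-D3(BJ)/def2-SVP in the gas phase raises the barrier, counted from the separated molecules, by 1.1 kcal/mol. For the same saddle point this leaves a barrier in electronic energy with zero-point energy above the separated molecules at ωB97M-V/def2-TZVP//B3LYP-D3(BJ)/def2-SVP in the gas phase that comes to 2.0 kcal/mol.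

The next kind is the enthalpy. The enthalpy of activation is the electronic energy difference between saddle point and starting molecules, completed by zero-point energy and the thermal terms at the chosen temperature. In the computed frequencies, going from electronic energy to enthalpy at B3LYP-D3(BJ)/def2-SVP in the gas phase moves the barrier, counted from the separated molecules, by 0.8 kcal/mol, which counts as about the same. The result is a barrier in enthalpy above the separated molecules at ωB97M-V/def2-TZVP//B3LYP-D3(BJ)/def2-SVP in the gas phase that comes to 1.7 kcal/mol.

How does the free energy stand beside these? As computed, going from electronic energy to free energy (harmonic, 1 atm) at B3LYP-D3(BJ)/def2-SVP in the gas phase raises the barrier, counted from the separated molecules, by 13.7 kcal/mol. The saddle point then shows a barrier in free energy (harmonic, 1 atm) above the separated molecules at ωB97M-V/def2-TZVP//B3LYP-D3(BJ)/def2-SVP in the gas phase that comes to 14.6 kcal/mol.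

Does the handling of the low modes matter? With that treatment the step has a barrier in free energy (low modes after Grimme, 1 atm) above the separated molecules at ωB97M-V/def2-TZVP//B3LYP-D3(BJ)/def2-SVP in the gas phase that comes to 15.5 kcal/mol.

And the standard state? In the harmonic treatment the step has a barrier in free energy (harmonic, 1 M) above the separated molecules at ωB97M-V/def2-TZVP//B3LYP-D3(BJ)/def2-SVP in the gas phase that comes to 12.7 kcal/mol. With the low modes treated, the same change of state leads to a barrier in free energy (low modes after Grimme, 1 M) above the separated molecules at ωB97M-V/def2-TZVP//B3LYP-D3(BJ)/def2-SVP in the gas phase that comes to 13.6 kcal/mol.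

Now the geometries stay as they are and just the level of the energy is exchanged. What does each level give? Side by side, with the saddle point and the minima on both sides kept as optimised at B3LYP-D3(BJ)/def2-SVP, the barrier in electronic energy above the separated molecules in the gas phase comes to -3.5 kcal/mol at B3LYP-D3(BJ)/def2-SVP, -5.3 kcal/mol at B3LYP-D3(BJ)/6-31G(d), -1.8 kcal/mol at M06-2X/6-31G(d), 0.8 kcal/mol at M06-2X/def2-TZVP and 0.9 kcal/mol at ωB97M-V/def2-TZVP.

How do these stand against the level of the geometry itself? For one, set against B3LYP-D3(BJ)/def2-SVP, B3LYP-D3(BJ)/6-31G(d)//B3LYP-D3(BJ)/def2-SVP lowers the barrier, counted from the separated molecules, by 1.7 kcal/mol, both in electronic energy in the gas phase. For another, set against B3LYP-D3(BJ)/def2-SVP, M06-2X/6-31G(d)//B3LYP-D3(BJ)/def2-SVP raises the barrier, counted from the separated molecules, by 1.7 kcal/mol, both in electronic energy in the gas phase. Finally, set against B3LYP-D3(BJ)/def2-SVP, M06-2X/def2-TZVP//B3LYP-D3(BJ)/def2-SVP raises the barrier, counted from the separated molecules, by 4.3 kcal/mol, both in electronic energy in the gas phase.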